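The two reactants are `C[CH:5]=[CH2:6]` and `N[CH:2](N)[CH3:3]`. In the alkene, C5 carries a methyl group and one hydrogen, while C6 is a plain methylene end. In the other reactant, C2 carries two amino groups and the hydrogen H2, and its neighbour C3 is a methyl carbon, one of whose hydrogens is H3.

What has to change to give `N[C:2](N)=[CH2:3]` and `C[CH2:5][CH3:6]`? Two hydrogens change owners. C5-H2 forms and C6-H3 forms, while H2-C2 breaks and H3-C3 breaks. In the products C2-C3 rises to a double bond, and C5-C6 drops to a single bond. The six reacting atoms C2, C3, H3, C6, C5 and H2 make up a ring at the transition state.

The two transfers are unlike as drawn. H2 sits on the carbon with two nitrogen neighbours and is handed to the methyl-bearing C5. H3 sits on a methyl carbon and is handed to the methylene end C6. Do both hydrogens sit equally between their two carbons at the saddle point?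

Take the two new bonds. In the calculated geometry, C6-H3 at the transition state, 1.49 Å, is longer than C5-H2, 1.28 Å.

And the two bonds to be given up? There, H2-C2 at the transition state, 1.46 Å, is longer than H3-C3, 1.30 Å.

Distances alone do not say what share of its change a bond has made. For that a bond-order measure is needed: the charges are IAO charges and the bond orders are of Wiberg's kind, in the IAO basis, at B3LYP-D3(BJ)/def2-SVP on the data set's geometries. On the new bonds, C5-H2 is further along than C6-H3 at the transition state. On the breaking bonds, H2-C2 is further along than H3-C3 at the transition state. In shares of the change, C5-H2 stands at 59% of its change in bond order at the transition state, and C6-H3 stands at 40% of its change in bond order.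

How uneven is the whole six-atom ring, then? The calculation gives a synchronicity of 0.87 at the transition state.

What about the two carbon-carbon bonds that close the ring? The calculation gives a C2-C3 bond order of 1.26 at the transition state and a C5-C6 bond order of 1.31.

Does the saddle point look like the reactants or like the products? By the bond orders, the four forming and breaking bonds have made 50% of their change in bond order on average at the transition state, and the transition state is central.

Now the energies, with one convention to fix: what follows is electronic energy at B3LYP-D3/TZVP in the gas phase wherever nothing else is named, with each barrier counted from the separate reactants, each as the data set optimised it on its own. The RGD1 data set gives the energies, at B3LYP-D3/TZVP; ours, on the set's geometries, are the bond orders and charges, at B3LYP-D3(BJ)/def2-SVP; the set assigned the saddle point to this reaction with a trained classifier, and it reports no path followed from it at a DFT level.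

How high is the climb for moving two hydrogens between carbons? The calculation gives a 47.9 kcal/mol barrier in electronic energy at B3LYP-D3/TZVP in the gas phase (above the separate reactants, each as the data set optimised it on its own).

How do the two sides compare? The calculation gives a reaction energy of -10.5 kcal/mol in electronic energy at B3LYP-D3/TZVP in the gas phase (between the molecules of the two sides, each as the data set optimised it on its own).

And the way back, from the diamino alkene and propane? For that direction the calculation gives a reverse barrier of 58.3 kcal/mol in electronic energy at B3LYP-D3/TZVP in the gas phase (above the separate products, each as the data set optimised it on its own).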